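A: Someone shown only the structures has an opening thought about this ring: `O=[c:4]1[o:7][c:9](-c2ccc(F)o2)[n:5][s:8]1>>O=[C:4]=[O:7].Fc1ccc([C:9]#[N+:5][S-:8])o1`. As drawn, from left to right, this step is a loss of carbon dioxide from a 1,3,4-oxathiazol-2-one to a nitrile sulfide. The forecaster reasoned that the ring should split across two ring bonds at once.

B: Walk me through the drawing. What is joined to what?

A: The reactant has a five-membered ring. C4 carries the carbonyl oxygen outside the ring and sits between O7 and S8. C9 sits between O7 and N5 and bears the fluorinated furan ring. N5 and S8 are bonded to each other.

B: And what has to go?

A: As drawn, C9-O7 and S8-C4 break. That leaves C4 and O7 with the carbonyl oxygen as carbon dioxide. C9, N5 and S8 remain as a chain, with C9 triple-bonded to N5, a positive formal charge on N5 and a negative one on S8.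

B: Would those two bonds stretch equally?

A: The forecaster thought both should lengthen in a single transition state, though to different degrees. It reasoned that S8-C4 should stretch farther than C9-O7. The forecaster thought the long, soft bonds of sulfur should make that the weaker bond.

B: What about the height of the climb?

A: The forecaster reasoned that the furan ring on C9 should help to carry the developing dipole. It judged that the free-energy barrier should stay close to the enthalpic one. The forecaster pictured the fragments as still loosely bound at that point.

B: And the look of the saddle point?

A: The forecaster pictured the ring substantially broken and carbon dioxide not yet linear, and it concluded that the transition state would be central.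

B: Now the computed geometry. Start on the oxygen side.

A: The computed path opens with a C9-O7 distance of 1.37 Å at the reactant end of the path and then passes through a C9-O7 distance of 2.02 Å at the transition state. The forecast of 1.95 Å for C9-O7 came out 0.07 Å too short, which counts as a hit.

B: And on the sulfur side?

A: Here the calculation has an S8-C4 distance of 1.79 Å at the reactant end of the path and then an S8-C4 distance of 2.14 Å at the transition state. The forecast of 2.35 Å for S8-C4 came out 0.21 Å too long. The guess that S8-C4 would stretch farther than C9-O7 does not hold: C9-O7 has lengthened more.

B: How far have the bonds come at that point?

A: The charges are IAO charges and the bond orders are of Wiberg's kind, in the IAO basis, at B3LYP-D3(BJ)/def2-SVP. The saddle point carries a bond order of 0.28 for C9-O7 at the transition state and a bond order of 0.56 for S8-C4. Beside these stand a bond order of 2.16 for C9-N5 and a bond order of 1.52 for C4-O7.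

B: Put that as progress along the path.

A: C9-O7 has made 73% of its change in bond order, and S8-C4 has made 46% of its change in bond order. The two breaking bonds have made 59% of their change in bond order on average. The blind forecast that the transition state would be central holds: the transition state is central.

B: What is the sequence of the two bonds?

A: Along the path C9-O7 changes before S8-C4, and the path runs in one stage.

B: Does the motion across the saddle point tell the same thing?

A: The optimised structure has a single imaginary frequency of 426i cm-1. C9-O7 makes up 66% of the stretching of the two breaking bonds in the imaginary mode, and S8-C4 makes up 34% of the stretching of the two breaking bonds in the imaginary mode.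

B: What do the charges on the atoms of the breaking bonds do?

A: C4 carries a charge of 0.37 e on C4 at the reactant end of the path and then a charge of 0.50 e on C4 at the transition state. S8 carries a charge of 0.35 e on S8 at the reactant end of the path and then a charge of 0.14 e on S8 at the transition state.

B: That leaves the energies. Where do the two sides stand?

A: The level is ωB97M-V/def2-TZVP//B3LYP-D3(BJ)/def2-SVP in the gas phase and the energies are given in free energy (harmonic, 1 M), unless something else is named; a barrier is counted from the reactant at its lowest located minimum. Between the two sides the calculation has a reaction energy in free energy (harmonic, 1 M) between the separate, relaxed molecules of the two sides at ωB97M-V/def2-TZVP//B3LYP-D3(BJ)/def2-SVP in the gas phase that comes to 10.0 kcal/mol.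

B: And how high is the climb from the ring?

A: The ring faces a 38.1 kcal/mol barrier in free energy (harmonic, 1 M) above the reactant at its lowest located minimum at ωB97M-V/def2-TZVP//B3LYP-D3(BJ)/def2-SVP in the gas phase. The blind forecast of 32.0 kcal/mol for the barrier in free energy (harmonic, 1 M) above the reactant at its lowest located minimum at ωB97M-V/def2-TZVP//B3LYP-D3(BJ)/def2-SVP in the gas phase came out 6.1 kcal/mol too low.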